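Read as drawn, the diazoalkane `CC[C:7](C)=[N+:6]=[N-:1]` carries an ethyl group and a methyl group on C7. C7 is joined to N6, and N6 to the terminal atom N1. The alkyne `C[C:4]#[C:2]CO` has a methyl group on C4 and a hydroxymethyl group on C2, and these two substituents are all that tells its two carbons apart. Whichever way the partners meet, C7 and N1 each take up one alkyne carbon, C7-N6 drops to a single bond, and the product is a five-membered ring with a double bond between the two former alkyne carbons and another between N1 and N6.

The fork lies in the pairing. Path 1, `CC[C:7](C)=[N+:6]=[N-:1].C[C:4]#[C:2]CO>>CC[C@@:7]1(C)[N:6]=[N:1][C:2](CO)=[C:4]1C`, forms C7-C4 and N1-C2, and its product `CC[C@@:7]1(C)[N:6]=[N:1][C:2](CO)=[C:4]1C` has the hydroxymethyl group on the ring carbon bonded to N1. Path 2, `CC[C:7](C)=[N+:6]=[N-:1].C[C:4]#[C:2]CO>>CC[C@:7]1(C)[N:6]=[N:1][C:4](C)=[C:2]1CO`, forms C7-C2 and N1-C4, and its product `CC[C@:7]1(C)[N:6]=[N:1][C:4](C)=[C:2]1CO` has that group on the ring carbon bonded to C7, which also holds the ethyl and methyl groups.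

What might one anticipate from these structures alone? The forecaster reasoned that C7 would be the nucleophilic end of the dipole. The forecaster thought that the inductive pull of the hydroxymethyl group should make the remote carbon C4 slightly more electrophilic, and that the natural pairing would be that of path 1. The forecaster argued that the new quaternary centre at C7 would want the less encumbered alkyne carbon, and that C4 with its methyl group would be that carbon. Path 2 would set the hydroxymethyl group beside that centre, which should raise its barrier. The forecaster pictured the hydroxyl hydrogen of path 1 reaching toward the nitrogen lone pairs for a small stabilizing contact; it thought that the hydroxyl of path 2 would find no such acceptor. The forecaster expected that path 1 would have the lower barrier.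

Unless something else is named, an energy here is an electronic energy at ωB97M-V/def2-TZVP on geometries from B3LYP-D3(BJ)/def2-SVP in the gas phase, and a barrier is counted from the separated molecules. The blind forecast that path 1 would have the lower barrier does not hold: the barrier in electronic energy above the separated molecules at ωB97M-V/def2-TZVP//B3LYP-D3(BJ)/def2-SVP in the gas phase on path 1, 12.0 kcal/mol, and that on path 2, 12.4 kcal/mol, are about the same. As for the gap, the barrier in electronic energy above the separated molecules at ωB97M-V/def2-TZVP//B3LYP-D3(BJ)/def2-SVP in the gas phase of path 2 and that of path 1 lie 0.4 kcal/mol apart, which counts as about the same. On this evidence, path 1 and path 2 lie too close to name a winner.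

What do the two saddle points look like? At each of them the reacting atoms C7, N6, N1, C2 and C4 form a ring of five atoms. The bond orders are of Wiberg's kind, in the IAO basis, at B3LYP-D3(BJ)/def2-SVP. C7-C4 stands at 28% of its change in bond order at the transition state of path 1, and N1-C2 stands at 22% of its change in bond order. For the rival pair of new bonds, C7-C2 stands at 27% of its change in bond order at the transition state of path 2, and N1-C4 stands at 23% of its change in bond order. As to position along the reaction coordinate, the transition state is early in both paths. Set side by side, the two paths are about the same in the mean share of their change in bond order that the two forming bonds have made and the synchronicity, all at the transition state.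

The two ring products can be compared in the same way, and for them the reaction energy in electronic energy between the separate, relaxed molecules of the two sides at ωB97M-V/def2-TZVP//B3LYP-D3(BJ)/def2-SVP in the gas phase on path 1, -62.1 kcal/mol, and that on path 2, -61.2 kcal/mol, are about the same. Beside the barriers given above stands a second computed pair, and the barrier in electronic energy above the separated molecules at B3LYP-D3(BJ)/def2-SVP in the gas phase on path 1, 8.3 kcal/mol, is lower than that on path 2, 9.5 kcal/mol.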